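`C[Si](C)(C)C/[N:7]=[C:2](\C)[O:6][C:8](C)=O`

The bond to be made, N7-C8, and the bond to be broken, O6-C8, stand in the reaction `C[Si](C)(C)C/[N:7]=[C:2](\C)[O:6][C:8](C)=O>>C[Si](C)(C)C[N:7]([C:8](C)=O)[C:2](C)=[O:6]`. As drawn, from left to right, this step is a Mumm rearrangement. The reactant, `C[C:8](=O)[O:6]/[C:2](C)=[N:7]/C[Si](C)(C)C`, is an open chain built around C2, a carbon that bears a methyl group, a double bond to N7 and a single bond to O6. N7 carries a trimethylsilylmethyl group, in which a methylene carbon links the nitrogen to a silicon atom with three methyl groups. O6 links C2 to C8, the carbonyl carbon of an acetyl group. The product, `C[C:8](=O)[N:7](C[Si](C)(C)C)[C:2](C)=[O:6]`, is an imide: its nitrogen, N7, is bonded to three carbons, namely the methylene carbon, C2 and C8, and C2 and C8 are each the carbonyl carbon of an acetyl group. C8 passes from O6 to N7, which has two carbon neighbours in the reactant. C2-N7 drops to a single bond, and C2-O6 rises to a double bond, with O6 now the carbonyl oxygen on C2 and bonded to no other atom. The energies are electronic, in the gas phase; both levels are run on one set of geometries, from B3LYP-D3(BJ)/def2-SVP; reaction energies are differences between the reactant and the product, each at its lowest located minimum. At B3LYP-D3(BJ)/def2-SVP this step's reaction energy is -16.1 kcal/mol; at ωB97M-V/def2-TZVP it is -14.2 kcal/mol, a shift of +1.9 kcal/mol. In this class, with 147 steps counted, the shift has its median at +2.3 kcal/mol; +1.5 kcal/mol to +3.1 kcal/mol holds eight of ten; this step is among those counted and lies inside that span. For a further step of this class, the reaction energy at ωB97M-V/def2-TZVP is estimated as the one at B3LYP-D3(BJ)/def2-SVP plus 2.3 kcal/mol, with a margin of 0.8 kcal/mol, that span's farthest reach from its median; the margin is on the shift between the two levels alone, not on how accurate either level is. Applied to this step, the rule turns -16.1 kcal/mol into -13.8 kcal/mol (plus 2.3 kcal/mol), against -14.2 kcal/mol at ωB97M-V/def2-TZVP, 0.4 kcal/mol away, inside the margin.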